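`Br[c:8]1nc[cH:6][n:3][n:5]1.Clc1ccccc1C[C:2]#[CH:7]`

Which bonds have to be made and broken, among C8-C7, C6-C2, C8-N5 and N3-C6? You can read them off the reaction: `Br[c:8]1nc[cH:6][n:3][n:5]1.Clc1ccccc1C[C:2]#[CH:7]>>Clc1ccccc1C[c:2]1[cH:6]cn[c:8](Br)[cH:7]1.[N:3]#[N:5]`. The step drawn here, read from left to right, is a Diels-Alder reaction of a triazine or pyridazine with an alkyne in which dinitrogen leaves in the same kinetic step. From the saddle point the path followed at this level leads down to the aromatic ring and dinitrogen and passes the bicyclic adduct's geometry without stopping at a minimum.

What do you have on the left? One molecule, `Br[c:8]1nc[cH:6][n:3][n:5]1`, is a six-membered ring with three nitrogens. Start your walk round it at C8, which carries the bromine and is bonded to N5. N5 is bonded to its neighbouring nitrogen N3, and N3 to C6, which carries a hydrogen. An unlabelled carbon with its hydrogen and an unlabelled nitrogen then lead back to C8. The other molecule, `[CH:7]#[C:2]Cc1ccccc1Cl`, is a terminal alkyne. C7 carries a hydrogen, and its triple-bonded partner C2 carries a methylene group. That methylene group links C2 to a benzene ring with a chlorine on the neighbouring ring carbon.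

And on the right? You find two molecules: the pyridine `Clc1ccccc1C[c:2]1[cH:6]cn[c:8](Br)[cH:7]1` and dinitrogen, `[N:3]#[N:5]`. Which bonds are new? C8-C7 and C6-C2 form, and each joins an alkyne carbon to a carbon of the triazine. Which are gone? C8-N5 and N3-C6 break. N5 and N3 are the two atoms of dinitrogen: their bond is a ring bond on the left and a triple bond on the right. C7-C2, the triple bond of the alkyne on the left, is a ring bond of the pyridine on the right. Where does the methylene group stand now? It joins the chlorinated benzene ring to C2, a ring carbon of the pyridine bonded to both C6 and C7. The ring nitrogen of the pyridine is the unlabelled nitrogen of the triazine, still bonded to C8.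

Each reaction energy is taken between the separate, relaxed molecules of the two sides; one set of geometries, optimised at B3LYP-D3(BJ)/def2-SVP, serves both levels; all energies are electronic energies in the gas phase. At M06-2X/def2-TZVP this step's reaction energy is -103.1 kcal/mol; at ωB97M-V/def2-TZVP it is -104.8 kcal/mol: the reaction energy shifts by -1.7 kcal/mol. Over 156 counted steps of this class, the median shift is -1.3 kcal/mol and eight of ten fall between -2.0 kcal/mol and -0.8 kcal/mol; this step is among those counted and lies inside that span. For a further step of this class, the estimate of the reaction energy at ωB97M-V/def2-TZVP is the value at M06-2X/def2-TZVP less 1.3 kcal/mol, with a margin of 0.7 kcal/mol (how far the span above reaches from its median); what the margin covers is the shift's spread among the counted steps, not the error of either level. Applied to this step, the rule turns -103.1 kcal/mol into -104.4 kcal/mol (less 1.3 kcal/mol); the calculation at ωB97M-V/def2-TZVP has -104.8 kcal/mol; 0.4 kcal/mol apart, inside the margin.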